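Student: In `[N:6]#[C:3][C@@H:7](N)CO`, how does the cyano group turn itself round to give `[C-]#[N+][C@@H](N)CO`, and how high is the hill on the way?

Start with what the drawing shows. C7 is the stereogenic carbon. It carries an amino group, a hydroxymethyl group, one hydrogen and the cyano group, which is attached through its carbon C3. C3 is triply bonded to N6, and that triple bond is drawn in the product as well, now with a positive formal charge on N6 and a negative one on C3. Only two bonds change. C7-C3 breaks. C7-N6 forms. The three reacting atoms C7, C3 and N6 make up a ring of three atoms at the transition state. The labelled reaction is `N[C@@H:7](CO)[C:3]#[N:6]>>N[C@@H:7](CO)[N+:6]#[C-:3]`.

What would one expect from that alone? A forecaster who saw only the structures pictured the cyano unit swinging round on C7 in one smooth motion, and it reasoned that no intermediate should lie on the way. The forecaster argued that the old bond would have to be stretched before the new one could shorten, so the breaking bond should run ahead of the forming one. The forecaster judged the isocyanide to be the poorer partner in energy, and it expected the transition state to be late for that reason. On the height, the forecaster thought that positive character would build up on C7. It reasoned that the lone pair of the amino group should feed into that centre, so the barrier should come down from what an unassisted shift would cost.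

Now walk along the path. Two conventions come before any number: bond orders are Wiberg bond orders in the IAO basis, and barriers are counted from the minimum at the reactant end of the path; unless something else is named they are given in electronic energy, in the gas phase, at B3LYP-D3(BJ)/def2-SVP.

Stop on the reactant side of the summit and look at how tightly C7 holds each end of the cyano unit there: at 24% of the stretch of the path in which the bonds change the electronic energy at B3LYP-D3(BJ)/def2-SVP in the gas phase is 44.7 kcal/mol above the minimum at the reactant end of the path, with C7-N6 at 2.29 Å (bond order 0.12), C7-C3 at 1.81 Å (0.65).

Where is the summit itself? The calculation gives that the transition state comes at 47% of the stretch of the path in which the bonds change. On its position, the blind forecast that the transition state would be late does not hold: judged by how far the bond changes have come, the transition state is central.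

Next, cross to the product side and put the same question to the two contacts of C7: at 76% of the stretch of the path in which the bonds change the electronic energy at B3LYP-D3(BJ)/def2-SVP in the gas phase is 44.4 kcal/mol above the minimum at the reactant end of the path, with C7-N6 at 1.80 Å (bond order 0.58), C7-C3 at 2.34 Å (0.12).

Do the two bonds change side by side? On the sequence, the blind forecast that C7-C3 would change before C7-N6 along the path holds: along the path C7-N6 lags behind C7-C3. As for the form of the path, the forecast that the path would run in one stage holds: the path runs in one stage.

That leaves the height you asked about. For the summit the calculation gives a barrier of 51.9 kcal/mol in electronic energy above the minimum at the reactant end of the path at B3LYP-D3(BJ)/def2-SVP in the gas phase. A second treatment on the same geometries gives a barrier of 49.1 kcal/mol in electronic energy above the minimum at the reactant end of the path at ωB97M-V/def2-TZVP//B3LYP-D3(BJ)/def2-SVP in the gas phase. As for the estimate made from the structures, the blind forecast of 36.0 kcal/mol for the barrier in electronic energy above the minimum at the reactant end of the path at B3LYP-D3(BJ)/def2-SVP in the gas phase came out 15.9 kcal/mol too low.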